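`C[C@@H:6]1[CH:8]=[C:2](Br)[CH2:7][C:1]1=[O:4]>>C/[CH:6]=[CH:8]/[C:2](Br)=[CH2:7].[C-:1]#[O+:4]`

`C[C@@H:6]1[CH:8]=[C:2](C(F)(F)F)[CH2:7][C:1]1=[O:4]>>C/[CH:6]=[CH:8]/[C:2](C(F)(F)F)=[CH2:7].[C-:1]#[O+:4]`

As drawn, from left to right, either reaction is a cheletropic loss of carbon monoxide from a cyclic ketone to a diene.

The single change between the two structures is the group on C2: the bromo member carries a bromine atom there, the trifluoromethyl member a trifluoromethyl group. Everything else is shared. Each reactant is a five-membered ring of C1, C6, C8, C2 and C7. C1 is the ketone carbon, double-bonded to O4 and flanked by C6 and C7. C6 is a stereocentre that bears a methyl group and one hydrogen, C7 is a methylene carbon, and C8 and C2 are joined by the ring's double bond. Two bonds break, C6-C1 and C7-C1, and these release C1 with O4 from the ring. C8-C2 drops to a single bond, while C6-C8 and C2-C7 each rise to a double bond and C1-O4 rises to a triple bond. The changed group stands on neither of the carbons that lose their bond to C1. C2 is directly bonded to C7, one of those two carbons, and lies two bonds from C6 through C8. The products are carbon monoxide, made of C1 and O4, and an open-chain diene. In that diene the changed group stands on an inner carbon, C2, beside the terminal methylene C7, and the methyl group stands at the other end on C6, with the C6-C8 double bond drawn trans.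

Both members' barriers are counted from the reactant at its lowest located minimum; the level B3LYP-D3(BJ)/def2-SVP and the gas phase apply to every barrier here; gaps of 1.0 kcal/mol or less are left uncalled; both kinds of energy rest on the geometries computed at B3LYP-D3(BJ)/def2-SVP, and the harmonic frequencies are computed there too; 298.15 K and 1 atm, ideal gas, are the conditions of the free energies.

The barriers in electronic energy are 51.5 kcal/mol for the bromo member and 51.5 kcal/mol for the trifluoromethyl member; to the tenth there is no gap: too close to call.

The bromo member's barrier stands at 48.2 kcal/mol and the trifluoromethyl member's at 46.9 kcal/mol in free energy; the trifluoromethyl member's is the lower by 1.3 kcal/mol.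

The barriers move by -3.3 kcal/mol for the bromo member and by -4.6 kcal/mol for the trifluoromethyl member between electronic energy and free energy: the gap (the trifluoromethyl member's barrier less the bromo member's) goes from 0.0 kcal/mol to -1.3 kcal/mol and so moves by 1.3 kcal/mol.

For the 320 pairs counted in this class, which 264 reactions make up, a gap moves by 0.3 kcal/mol in the median where a barrier moves by 3.0 kcal/mol (sizes alone), and by 0.8 kcal/mol or less in eight pairs of ten; among the 131 pairs with a called gap in electronic energy the order is the same in free energy for 111, the other way round for none and too close to call for 20; this pair is one of those counted.

When a further pair of the class is taken up, the gap in electronic energy stands for the gap in free energy, give or take 0.8 kcal/mol in eight cases of ten; a barrier by itself moves by 3.0 kcal/mol in the median, at least twice as far as a gap (0.3 kcal/mol); these numbers leave aside how near the harmonic treatment comes to the truth.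

This pair's own move of the gap, 1.3 kcal/mol, lies beyond the 0.8 kcal/mol that covers eight cases of ten; and an order that cannot be called in electronic energy is called in free energy: the lower barrier is the trifluoromethyl member's.

How often such an estimate holds was counted on some computed cases of the class; for further cases it may hold less often.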